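Student: How high is the barrier of this rearrangement, and does it depend on how one quotes it?

Start with what is drawn. The reactant `FC(F)[C:3]([O:9][CH2:2][CH:6]=[CH2:8])=[CH2:4]` has an oxygen, O9, joined on one side to the methylene carbon C2 of an allyl group and on the other to C3. C3 carries a difluoromethyl group and a double bond to the methylene end C4. The product is `FC(F)[C:3](=[O:9])[CH2:4][CH2:8][CH:6]=[CH2:2]`. On the way C4-C8 forms and O9-C2 breaks. C3-O9 rises to a double bond and C2-C6 rises to a double bond. C4-C3 drops to a single bond and C6-C8 drops to a single bond. The reacting atoms close a ring of six atoms at the transition state, and its shape is a boat.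

From the structures alone, the forecaster reasoned that nothing on the allyl part would help a boat, so this path should cost something extra over a chair. It thought that the difluoromethyl group on C3 would pull density from the developing carbonyl group and should push the barrier up somewhat against the unsubstituted parent. For the reaction energy the forecaster argued that trading a carbon-oxygen single bond and a carbon-carbon double bond for a carbonyl group and a carbon-carbon single bond should release energy. It judged that the fluorinated neighbour would take away some of the ketone's stabilisation.

Before any energy, the convention: the level is ωB97M-V/def2-TZVP//B3LYP-D3(BJ)/def2-SVP in the gas phase and the energies are given in electronic energy, unless something else is named; a barrier is counted from the reactant at its lowest located minimum. For the saddle point the calculation finds a 34.3 kcal/mol barrier in electronic energy above the reactant at its lowest located minimum at ωB97M-V/def2-TZVP//B3LYP-D3(BJ)/def2-SVP in the gas phase. The blind forecast of 34.0 kcal/mol for the barrier in electronic energy above the reactant at its lowest located minimum at ωB97M-V/def2-TZVP//B3LYP-D3(BJ)/def2-SVP in the gas phase came out 0.3 kcal/mol too low, which counts as a hit. Across the whole step it comes to a -18.2 kcal/mol reaction energy in electronic energy between the separate, relaxed molecules of the two sides at ωB97M-V/def2-TZVP//B3LYP-D3(BJ)/def2-SVP in the gas phase. On that quantity, the blind forecast of -18.0 kcal/mol for the reaction energy in electronic energy between the separate, relaxed molecules of the two sides at ωB97M-V/def2-TZVP//B3LYP-D3(BJ)/def2-SVP in the gas phase came out 0.2 kcal/mol too high, which counts as a hit.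

Now the starting point of the count. Taking the other zero, one obtains a 33.8 kcal/mol barrier in electronic energy above the minimum at the reactant end of the path at ωB97M-V/def2-TZVP//B3LYP-D3(BJ)/def2-SVP in the gas phase.

Next the level of theory: with the saddle point and the minima on both sides kept as optimised at B3LYP-D3(BJ)/def2-SVP, the barrier in electronic energy above the reactant at its lowest located minimum in the gas phase comes to 27.7 kcal/mol at B3LYP-D3(BJ)/def2-SVP, 31.3 kcal/mol at PBE0-D3(BJ)/def2-SVP, 35.0 kcal/mol at ωB97X-D/def2-SVP and 34.3 kcal/mol at ωB97M-V/def2-TZVP. As shifts, set against B3LYP-D3(BJ)/def2-SVP, PBE0-D3(BJ)/def2-SVP//B3LYP-D3(BJ)/def2-SVP raises the barrier, counted from the reactant at its lowest located minimum, by 3.5 kcal/mol, both in electronic energy in the gas phase. Likewise, set against B3LYP-D3(BJ)/def2-SVP, ωB97X-D/def2-SVP//B3LYP-D3(BJ)/def2-SVP raises the barrier, counted from the reactant at its lowest located minimum, by 7.2 kcal/mol, both in electronic energy in the gas phase.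

Finally the medium. For toluene, going from the gas phase to the SMD (solvation model based on density) continuum model of toluene at B3LYP-D3(BJ)/def2-SVP, in electronic energy, moves the barrier, counted from the reactant at its lowest located minimum, by 0.7 kcal/mol, which counts as about the same. For acetonitrile, going from the gas phase to the SMD (solvation model based on density) continuum model of acetonitrile at B3LYP-D3(BJ)/def2-SVP, in electronic energy, moves the barrier, counted from the reactant at its lowest located minimum, by 0.9 kcal/mol, which counts as about the same.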